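`[CH2:4]=[CH:6][CH2:5][O:2][CH:7]=[S:8]`

On the oxygen O2 of `[CH2:4]=[CH:6][CH2:5][O:2][CH:7]=[S:8]` sits an allyl group, joined through its methylene carbon C5, from which the chain runs on to C6 and the methylene end C4; on the other side of O2 stands C7, a carbon that bears one hydrogen and a double bond to the sulfur S8. The other side of the step is `[CH2:4]([CH:6]=[CH2:5])[S:8][CH:7]=[O:2]`. The step drawn here, read from left to right, is a [3,3] rearrangement of an O-allylic thiono compound to the S-allylic thiolo compound, drawn as one step. The two molecules are isomeric allyl esters of thioformic acid: in the reactant the allyl group is bonded through oxygen, and in the product through sulfur, with C7 now a formyl carbon. The new bond S8-C4 forms, and O2-C5 breaks. C6-C4 drops to a single bond, and C5-C6 rises to a double bond. S8-C7 drops to a single bond, and C7-O2 rises to a double bond. C4 and C5 each bear two hydrogens, and C6 bears one.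

The geometries come from B3LYP-D3(BJ)/def2-SVP and stay the same at both levels; all energies are electronic energies in the gas phase; a reaction energy is the difference between the reactant and the product, each at its lowest located minimum. This step's reaction energy reads -10.5 kcal/mol at B3LYP-D3(BJ)/def2-SVP and -11.5 kcal/mol at ωB97M-V/def2-TZVP, a shift of -1.0 kcal/mol. Within the class, over 344 counted steps, the shift has its median at -1.3 kcal/mol; -1.9 kcal/mol to -0.8 kcal/mol holds eight of ten; this step, one of those counted, lies inside that span. For a further step of this class, its reaction energy at B3LYP-D3(BJ)/def2-SVP less 1.3 kcal/mol stands for the one at ωB97M-V/def2-TZVP, with a margin of 0.6 kcal/mol, that span's farthest reach from its median; it is the shift's spread that the margin measures: how near either level comes to the true value is another matter. This step by the rule: -10.5 kcal/mol less 1.3 kcal/mol comes to -11.8 kcal/mol; at ωB97M-V/def2-TZVP the calculation gives -11.5 kcal/mol; the two values lie 0.3 kcal/mol apart, inside the margin.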